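In `O=C(C[Se:3]CC(=O)C(F)(F)F)C(F)(F)F`, the selenium atom Se3 carries two methylene groups, and each methylene carbon is joined to a ketone carbonyl whose carbon bears a trifluoromethyl group. In `C[C:4](=[O:8])[O:2][OH:1]`, O1 carries H1 and is bonded to O2; O2 sits on C4, and C4 also holds the double-bonded O8 and a methyl group. The reaction as drawn is `O=C(C[Se:3]CC(=O)C(F)(F)F)C(F)(F)F.C[C:4](=[O:8])[O:2][OH:1]>>O=C(C[Se:3](CC(=O)C(F)(F)F)=[O:1])C(F)(F)F.C[C:4]([OH:8])=[O:2]`. The step drawn here, read from left to right, is an oxidation of a selenide to the selenoxide by a peracid. Reading the two sides against each other, Se3-O1 forms, H1-O8 forms, O1-H1 breaks and O1-O2 breaks. At C4, the drawing also exchanges the roles of the two oxygens: C4-O8 drops to a single bond and O2-C4 rises to a double bond.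

One saddle point connects these structures, yet its barrier can be quoted as several numbers. How high is it above the separated molecules? How far does the number move when the energy is taken at other levels on the same geometries? What does a continuum medium do to it? What follows is electronic energy at ωB97M-V/def2-TZVP on geometries from B3LYP-D3(BJ)/def2-SVP in the gas phase, with each barrier counted from the separated molecules, wherever nothing else is named. On this footing, the step has an 18.4 kcal/mol barrier in electronic energy above the separated molecules at ωB97M-V/def2-TZVP//B3LYP-D3(BJ)/def2-SVP in the gas phase.

Now the level of theory, with the structures left untouched. Side by side, the barrier in electronic energy above the separated molecules in the gas phase, always with the saddle point and the minima on both sides as optimised at B3LYP-D3(BJ)/def2-SVP, comes to 5.3 kcal/mol at B3LYP-D3(BJ)/def2-SVP, 20.1 kcal/mol at M06-2X/6-31G(d), 16.8 kcal/mol at ωB97X-D/def2-SVP, 18.7 kcal/mol at ωB97X-D/def2-TZVP and 18.4 kcal/mol at ωB97M-V/def2-TZVP. Each shift can also be counted from the level that produced the geometries. Level by level, set against B3LYP-D3(BJ)/def2-SVP, M06-2X/6-31G(d)//B3LYP-D3(BJ)/def2-SVP raises the barrier, counted from the separated molecules, by 14.8 kcal/mol; both barriers are in electronic energy in the gas phase. Next, set against B3LYP-D3(BJ)/def2-SVP, ωB97X-D/def2-SVP//B3LYP-D3(BJ)/def2-SVP raises the barrier, counted from the separated molecules, by 11.5 kcal/mol; both barriers are in electronic energy in the gas phase. Then, set against B3LYP-D3(BJ)/def2-SVP, ωB97X-D/def2-TZVP//B3LYP-D3(BJ)/def2-SVP raises the barrier, counted from the separated molecules, by 13.4 kcal/mol; both barriers are in electronic energy in the gas phase.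

The medium comes last, in four continuum treatments. In the first, going from the gas phase to a conductor-like polarizable continuum model of acetonitrile at B3LYP-D3(BJ)/def2-SVP, in electronic energy, lowers the barrier, counted from the separated molecules, by 2.9 kcal/mol. In the second, going from the gas phase to the SMD (solvation model based on density) continuum model of acetonitrile at B3LYP-D3(BJ)/def2-SVP, in electronic energy, lowers the barrier, counted from the separated molecules, by 3.1 kcal/mol. In the third, going from the gas phase to a conductor-like polarizable continuum model of toluene at B3LYP-D3(BJ)/def2-SVP, in electronic energy, lowers the barrier, counted from the separated molecules, by 1.3 kcal/mol. In the fourth, going from the gas phase to the SMD (solvation model based on density) continuum model of toluene at B3LYP-D3(BJ)/def2-SVP, in electronic energy, moves the barrier, counted from the separated molecules, by 0.6 kcal/mol: the two values count as about the same.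

Where does the step lead, once the saddle point is passed? The step has a reaction energy of -36.8 kcal/mol in electronic energy between the minima at the two ends of the path at B3LYP-D3(BJ)/def2-SVP in the gas phase. The path has a reaction energy of -37.2 kcal/mol in electronic energy between the minima at the two ends of the path at ωB97M-V/def2-TZVP//B3LYP-D3(BJ)/def2-SVP in the gas phase.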